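`CC[C:2]1=[C:10](C)[C@H:4]2[N:11]=[N:8][C@:1]1(C)[N:5]=[N:6]2>>CC[c:2]1[c:1](C)[n:8][n:11][cH:4][c:10]1C.[N:6]#[N:5]`

`C[C@:1]12[N:8]=[N:11][C@H:4]([N:6]=[N:5]1)[C:10](C)=[C:2]2CO>>C[c:1]1[n:8][n:11][cH:4][c:10](C)[c:2]1CO.[N:6]#[N:5]`

The two reactions drawn here belong to one class: read from left to right, each is a retro-Diels-Alder loss of dinitrogen from the bicyclic adduct of an azine and an alkyne.

One group is swapped between the two structures: the ethyl member carries an ethyl group on C2, and the hydroxymethyl member carries a hydroxymethyl group on that same carbon. The rest of the two drawings is identical, label for label. Each starting molecule is a cage with two bridgehead carbons, C1 and C4, joined by three bridges of two atoms each. One bridge is the carbon pair C2 and C10, one is the nitrogen pair N8 and N11, and one is the nitrogen pair N5 and N6, each drawn with a double bond. C1 and C10 each bear a methyl group, and C4 bears a hydrogen. Two bonds break in each reaction, C1-N5 and N6-C4, and no new bond is drawn between atoms that were apart. N5 and N6 leave as dinitrogen. The other product is the six-membered ring of C1, C2, C10, C4, N11 and N8, drawn aromatic, with its two nitrogens adjacent. C2 is bonded directly to C1, so the changed group stands next to an atom with a breaking bond, and C2 is two bonds away from C4. In the ring product the group sits on C2, between C1 and C10.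

The energies at both levels rest on the geometries optimised at B3LYP-D3(BJ)/def2-SVP; all barriers here are electronic energies in the gas phase; gaps of 1.0 kcal/mol or less are left uncalled; either member's barrier starts from the reactant at its lowest located minimum.

The barriers at B3LYP/def2-SVP are 1.4 kcal/mol for the ethyl member and 2.9 kcal/mol for the hydroxymethyl member, a gap of 1.5 kcal/mol with the ethyl member as the lower.

At B3LYP-D3(BJ)/def2-SVP the barrier is 1.3 kcal/mol for the ethyl member and 3.1 kcal/mol for the hydroxymethyl member; between the two lies a gap of 1.8 kcal/mol, the ethyl member being the lower.

Set against B3LYP/def2-SVP, B3LYP-D3(BJ)/def2-SVP moves the ethyl member's barrier by -0.1 kcal/mol and the hydroxymethyl member's by +0.2 kcal/mol; the gap between the two, counted as the hydroxymethyl member's barrier less the ethyl member's, changes from +1.5 kcal/mol to +1.8 kcal/mol, by 0.3 kcal/mol.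

Over 53 counted pairs, made of 42 reactions of this class, the sizes of the moves have these medians: 0.1 kcal/mol for a barrier, 0.1 kcal/mol for a gap; for eight of ten gaps the move is 0.1 kcal/mol or less; the order that is called at B3LYP/def2-SVP, in 13 pairs, stands at B3LYP-D3(BJ)/def2-SVP in 8, is turned round in none and is too close to call in 5; this pair is one of those counted.

For a further pair of this class, take the gap at B3LYP/def2-SVP as the estimate of the gap at B3LYP-D3(BJ)/def2-SVP, usually to within 0.1 kcal/mol; the barriers themselves move no further in this class: 0.1 kcal/mol in the median against 0.1 kcal/mol; none of these numbers says how accurate either level is.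

For this pair the gap's move is 0.3 kcal/mol: beyond the 0.1 kcal/mol that covers eight cases of ten; the pair's order holds: the ethyl member has the lower barrier at B3LYP/def2-SVP and at B3LYP-D3(BJ)/def2-SVP.

How often such an estimate holds was counted on some computed cases of the class; for further cases it may hold less often.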